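`COC(=O)c1ccc([C:11]2=[CH:9][CH2:7][CH:1]=[CH:10][CH2:6]2)cc1`

On the ring of the cyclohexadiene the one substituent is an aryl group, and it stands on C11, next to the methylene carbon C6. The step as drawn is `COC(=O)c1ccc([C:11]2=[CH:9][CH2:7][CH:1]=[CH:10][CH2:6]2)cc1>>COC(=O)c1ccc(-[c:11]2[cH:9][cH:7][cH:1][cH:10][cH:6]2)cc1.[H][H]`. As drawn, from left to right, this step is a loss of dihydrogen from a cyclohexa-1,4-diene to an arene. The aryl group is a benzene ring joined to C11 by a single bond, and it carries a methyl ester group at the ring position opposite that link. The six-membered carbon ring of the reactant `COC(=O)c1ccc([C:11]2=[CH:9][CH2:7][CH:1]=[CH:10][CH2:6]2)cc1` runs C11, C9, C7, C1, C10, C6 and back to C11. Its two double bonds are C9-C11 and C10-C1. They are kept apart by the two methylene carbons C6 and C7, and two ring atoms lie between these carbons on either side of the ring. Each methylene carbon carries two hydrogens, and one of each pair reacts: H6 on C6 and H7 on C7. C9, C1 and C10 each bear one hydrogen and no other group. The surroundings of the two methylene carbons differ as drawn. C6 has as ring neighbours C10 and the aryl-bearing C11. C7 has as ring neighbours C9 and C1, each of which bears one hydrogen, and C11 lies two ring bonds away from it. The ester group stands on the outer ring, on none of the atoms of the cyclohexadiene ring. Now the bonds. H7-C7 breaks, C6-H6 breaks and H7-H6 forms, so two bonds break and one forms, and the two hydrogens leave as dihydrogen, `[H][H]`. Inside the ring, C7-C9, C7-C1, C11-C6 and C6-C10, each single as drawn in the reactant, gain double-bond character. C9-C11 and C10-C1, double as drawn in the reactant, become bonds of the new benzene ring. The product `COC(=O)c1ccc(-[c:11]2[cH:9][cH:7][cH:1][cH:10][cH:6]2)cc1` is a biaryl: C6, C7, C9, C1 and C10 each end with one hydrogen, and C11 keeps its aryl group. The link between the two rings and the ester group are the same on both sides of the reaction.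

Counted from the minimum at the reactant end of the path, the energies are electronic, at B3LYP-D3(BJ)/def2-SVP in the gas phase; how far a bond has come is measured by the share made of its change in Wiberg bond order from end to end of the path. The barrier comes to 46.1 kcal/mol, the reaction energy to -2.8 kcal/mol. The saddle point has H7-H6 at 1.03 Å (bond order 0.42), H7-C7 at 1.50 Å (bond order 0.46) and C6-H6 at 1.50 Å (bond order 0.47). There the three forming and breaking bonds have come 48% of their way on the mean; in its class, 45 steps computed alike, the median is 47% and eight of ten lie between 46% and 48%: this step lies at the upper edge of that span, within a point of its end. Halved at the median of their reaction energies, -3.4 kcal/mol, these steps show a median of 46% at the saddle points of the more downhill half and of 48% in the other half: in this class the bonds have come less far at the saddle points of the more downhill steps; this step is of the less downhill half. Three classes, computed alike and ordered by their median reaction energies, each with that median and, behind it, the median of how far the bonds have come at its saddle points: a 1,3-dipolar cycloaddition of a nitrone to an alkyne, 223 steps: -43.3 kcal/mol, 31%; a propargyl Claisen-type [3,3]-sigmatropic rearrangement to an allene, 120 steps: -24.9 kcal/mol, 38%; this step's class, 45 steps: -3.4 kcal/mol, 47%. In this step's class the bonds have come within one point of the class's median in eight of ten or more of the steps: so much to allow for on a next step of the class; less far the more downhill that next step is.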